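`[Pd+:6]<-1([CH2:5][CH2:4]c2cc(cnc2N2CCNCC2)C(F)(F)F)<-[P:1](CCC[P:2]1(c1ccccc1)c1ccccc1)(c1ccccc1)c1ccccc1`

A: Beside Pd6 stand P1, P2 and C5. P1 and P2 each carry a pair of phenyl rings, and a chain of methylene groups joins them, closing a ring through the metal.

B: Let us put the whole step on the table. `[Pd+:6]<-1([CH2:5][CH2:4]c2cc(cnc2N2CCNCC2)C(F)(F)F)<-[P:1](CCC[P:2]1(c1ccccc1)c1ccccc1)(c1ccccc1)c1ccccc1>>[PdH+:6]<-1<-2(<-[CH:4](c3cc(cnc3N3CCNCC3)C(F)(F)F)=[CH2:5]2)<-[P:1](c2ccccc2)(CCC[P:2]1(c1ccccc1)c1ccccc1)c1ccccc1`

A: C5 leads on to C4, and C4 holds H4 and a pyridine ring. That ring bears a piperazine ring beside its nitrogen and, further round, a trifluoromethyl group. The ligands of Pd6 at the start include bis(diphenylphosphino)propane.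

B: What happens here is the loss of a beta hydrogen from a cationic palladium alkyl to the metal.

A: Which atoms take part?

B: By the drawing, Pd6-H4 forms, and C4-H4 breaks; C4 joins Pd6 as part of the bound alkene.

A: Where do the shapes and energies come from?

B: Energies and structures were computed with the neural network potential OrbMol v2.

A: Is there a contact at the start beyond the bonds on the page?

B: The drawing omits it, but at the start H4 and C4 are already held by Pd6, an agostic contact.

A: What charge does the whole complex bear, and does anything sit beside it?

B: The whole bears a single positive charge overall, with no counterion.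

A: And how are the groups placed around the metal at each end?

B: On Pd6, C5 lies opposite P1 at the start and the former H4 opposite P2 at the end, and no rearranged form was calculated.

A: Let us follow H4 as it leaves C4. C4-H4 is 1.17 Å before the step and 1.68 Å at the saddle.

B: Has H4 reached the metal by the saddle point?

A: At the saddle point Pd6-H4 is 1.58 Å, after the step 1.56 Å. At the saddle point the angle C4-H4-Pd6 is 90°, after the step 72°.

B: What do the two chain carbons do meanwhile?

A: C5-C4 is 1.50 Å before the step, 1.41 Å in the transition state and 1.36 Å after the step. Pd6-C5 is 2.03 Å before the step, 2.16 Å at the saddle and 2.33 Å after the step. Pd6-C4 is 2.40 Å before the step and 2.30 Å at the transition state.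

B: Do the phosphorus atoms respond to all this?

A: Pd6-P1 is 2.36 Å before the step, 2.29 Å in the transition structure and 2.25 Å after the step. Pd6-P2 runs from 2.24 Å through 2.33 Å in the transition structure to 2.37 Å.

B: Now the energies. What level stands behind them?

A: OrbMol v2 aims to copy ωB97M-V/def2-TZVPD, and a small network taught at this level on similar steps corrected the electronic energies.

B: And where do you set the scale?

A: Gas-phase electronic energy is meant, counted from the first minimum. This step carries a barrier that comes to 3.4 kcal/mol. A single initial conformer underlies the barrier.

B: How do the two ends of the step compare?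

A: The end minus the start is 0.5 kcal/mol, too little to call one the lower.

B: How does that climb compare with the reach of the method?

A: In one direction, forward or back, the barrier lies near the method's error.

B: What else belongs beside these energies?

A: Electronic energies hold no zero-point energy, and a hydrogen moves in this step.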